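`COC(=O)c1ccc([CH2:9][CH2:8][O:7][CH:5]=[O:4])cc1>>COC(=O)c1ccc([CH:9]=[CH2:8])cc1.[O:7]=[CH:5][OH:4]`

`O=C(C(F)(F)F)[CH2:9][CH2:8][O:7][CH:5]=[O:4]>>[OH:4][CH:5]=[O:7].O=C(C(F)(F)F)[CH:9]=[CH2:8]`

The two reactions drawn here belong to one class: read from left to right, each is an ester pyrolysis (syn elimination of an acid from a carboxylic or carbonic ester).

One group separates the two structures: the substituent on C9 is a substituted phenyl ring in the 4-(methoxycarbonyl)phenyl member and a trifluoroacetyl group in the trifluoroacetyl member. Each molecule is a formate ester. The formyl carbon C5 carries the carbonyl oxygen O4 and the ester oxygen O7; O7 is bound to the methylene carbon C8, and C8 to the methylene carbon C9, which bears H9. In the 4-(methoxycarbonyl)phenyl member, a ring carbon is joined to C9, and the methoxycarbonyl group stands para to that position. In the trifluoroacetyl member, C9 is joined to a carbonyl carbon that bears the trifluoromethyl group.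

In both reactions, H9-C9 breaks, H9-O4 forms and C8-O7 breaks in the same step. C9-C8 rises to a double bond, O7-C5 rises to a double bond, and C5-O4 drops to a single bond. At the transition state, the reacting atoms H9, O4, C5, O7, C8 and C9 form a ring of six atoms. The changed group sits directly on C9, a reacting atom that loses its bond to H9. Each reaction gives formic acid and an alkene: the 4-(methoxycarbonyl)phenyl member yields a styrene with the methoxycarbonyl group para to the vinyl group, and the trifluoroacetyl member yields a vinyl ketone carrying the trifluoromethyl group.

The barriers are told at B3LYP-D3(BJ)/def2-SVP, in the gas phase, all of them; two barriers that lie 1.0 kcal/mol or less apart count as too close to call; both kinds of energy rest on the geometries computed at B3LYP-D3(BJ)/def2-SVP, and the harmonic frequencies are computed there too; for either member a barrier is the height above the reactant at its lowest located minimum; a free energy here means 298.15 K and an ideal gas at 1 atm for every molecule.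

The 4-(methoxycarbonyl)phenyl member's barrier stands at 45.1 kcal/mol and the trifluoroacetyl member's at 36.3 kcal/mol in electronic energy; between the two lies a gap of 8.8 kcal/mol, the trifluoroacetyl member being the lower.

In free energy one finds a barrier of 41.0 kcal/mol for the 4-(methoxycarbonyl)phenyl member and of 33.5 kcal/mol for the trifluoroacetyl member: the trifluoroacetyl member has the lower one, by 7.5 kcal/mol.

The barriers move by -4.1 kcal/mol for the 4-(methoxycarbonyl)phenyl member and by -2.8 kcal/mol for the trifluoroacetyl member between electronic energy and free energy: the gap (the trifluoroacetyl member's barrier less the 4-(methoxycarbonyl)phenyl member's) goes from -8.8 kcal/mol to -7.5 kcal/mol and so moves by 1.3 kcal/mol.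

Among 157 counted pairs that 169 reactions of the class form, barriers move by 4.9 kcal/mol in the median, gaps by 0.4 kcal/mol, each taken without its sign; in eight of ten pairs the gap moves by 1.1 kcal/mol at most; the order that is called in electronic energy, in 105 pairs, stands in free energy in 98, is turned round in none and is too close to call in 7; this pair is among those counted.

As for a further pair of this class, take the gap in electronic energy as the estimate of the gap in free energy, usually to within 1.1 kcal/mol; a barrier by itself moves by 4.9 kcal/mol in the median, at least twice as far as a gap (0.4 kcal/mol); the 1.1 kcal/mol comes from the spread of the gaps' moves and holds nothing of the error of the harmonic treatment.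

With 1.3 kcal/mol, the move of this pair's gap lies beyond the 1.1 kcal/mol that eight of ten keep; the order of the two holds, with the trifluoroacetyl member the lower in electronic energy as in free energy.

How often such an estimate holds was counted on some computed cases of the class; for further cases it may hold less often.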